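Look at the two molecules with me before anything moves. The first is `C=[CH:5][CH:8]=O`: its carbon C8 carries the carbonyl oxygen and a hydrogen, and it is joined to C5, one end of a vinyl group. The second is `C/[N:2]=[CH:4]\[NH2:3]`: here N2 bears a methyl group and is doubly bonded to C4, and C4 in turn holds the hydrogen H4 and the amino nitrogen N3. What has to happen? The products tell you: `C[N:2]([CH:8]=O)[C-:4]=[NH2+:3]` and `C=[CH2:5]`. The bond N2-C8 forms and the bond H4-C5 forms. The bond C4-H4 breaks and the bond C8-C5 breaks. The formyl group moves onto N2, the vinyl group picks up H4, and C4 is drawn with a negative formal charge next to a positive N3. Five of the six named atoms make up a ring at the transition state.

What would you say from the drawings alone? A forecaster who saw only the structures reasoned as for a nucleophilic addition. It expected N2 to attack C8 first, and it expected C8-C5 to stretch only once the new bond was substantially made. The forecaster thought that the carbon-carbon cleavage would be coupled to the passage of H4 from C4 to C5. Because that harder part would come after the addition, the forecaster concluded that the transition state should lie late. It also expected a single transition state on a path with two distinguishable stages, addition and then fragmentation with hydrogen transfer. The forecaster judged the product to be a high-energy species and the cleavage costly, so it expected a very large barrier.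

Now we walk along the computed path, and two conventions come with us. On energies, barriers are counted from the complex of the two partners; unless something else is named they are given in electronic energy, in the gas phase, at B3LYP-D3(BJ)/def2-SVP. On the bonds, the bond orders are of Wiberg's kind, in the IAO basis and the charges are IAO charges.

Where do the four bonds stand at our opening stop? Keep your eye on the nitrogen and the formyl carbon: at 25% of the stretch of the path in which the bonds change the electronic energy at B3LYP-D3(BJ)/def2-SVP in the gas phase is 19.1 kcal/mol above the complex of the two partners, with H4-C5 at 2.29 Å (bond order 0.01), N2-C8 at 1.83 Å (0.44), C4-H4 at 1.10 Å (0.90), C8-C5 at 1.56 Å (0.95).

Which atom deserves your attention next? The hydrogen H4, held between its two carbons, and beside it the link from the formyl carbon to the vinyl group. We stop again at the top of the profile: at 64% of that stretch the energy is 60.7 kcal/mol, with H4-C5 at 1.41 Å (bond order 0.40), N2-C8 at 1.54 Å (0.81), C4-H4 at 1.35 Å (0.50), C8-C5 at 2.10 Å (0.38).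

How high is that top? The path's own level yields a barrier in electronic energy above the complex of the two partners at B3LYP-D3(BJ)/def2-SVP in the gas phase that comes to 60.7 kcal/mol. A single-point energy on the same geometries gives a barrier in electronic energy above the complex of the two partners at ωB97M-V/def2-TZVP//B3LYP-D3(BJ)/def2-SVP in the gas phase that comes to 65.8 kcal/mol. As to the height, the blind forecast of 58.0 kcal/mol for the barrier in electronic energy above the complex of the two partners at B3LYP-D3(BJ)/def2-SVP in the gas phase came out 2.7 kcal/mol too low.

Do the bonds go one after the other? For the hydrogen, along the path C4-H4 and H4-C5 change together. For the nitrogen's bond and the carbon-carbon bond, the blind forecast that N2-C8 would change before C8-C5 along the path holds: along the path C8-C5 lags behind N2-C8.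

Where on the way does the saddle point sit? The forecast that the transition state would be late does not hold: judged by how far the bond changes have come, the transition state is central.

That leaves the number of stages, and here the forecast that the path would run in two stages does not hold: along the path the bonds change in one stage.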